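Ketene partner, the same in both members: `CC(C)O[C:5](=[O:4])[CH:3]=[C:6]=[O:7]`. C5 carries the ester group, with O4 as its carbonyl oxygen, and C3 sits between C5 and the ketene carbon C6, which bears O7. Alkyne partner: `CCO[C:9]#[CH:2]` in the ethoxy member, `C[C:9]#[CH:2]` in the methyl member. C2 is the terminal alkyne carbon in both, and C9 is the inner one, bearing the group that varies. As drawn, the ethoxy member is `CC(C)O[C:5](=[O:4])[CH:3]=[C:6]=[O:7].CCO[C:9]#[CH:2]>>CCO[c:9]1[o:4][c:5](OC(C)C)[cH:3][c:6](=[O:7])[cH:2]1`, and the methyl member is `CC(C)O[C:5](=[O:4])[CH:3]=[C:6]=[O:7].C[C:9]#[CH:2]>>CC(C)O[c:5]1[o:4][c:9](C)[cH:2][c:6](=[O:7])[cH:3]1`. Two bonds form, O4-C9 and C6-C2. The varied group stands directly on C9, an atom that gains a bond, and C2 beside it gains the other one.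

The forecaster reasoned that the barrier would hang mainly on how well the alkyne can push electron density into C6. The forecaster pictured C2 attacking C6 with positive character developing at C9 that the substituent would have to stabilize. An ethoxy oxygen should delocalize its lone pair into that site, whereas a methyl group should donate only weakly. The forecaster expected the ethoxy member to have the lower barrier, and it guessed how big the gap would be.

What follows is electronic energy at ωB97M-V/def2-TZVP on geometries from B3LYP-D3(BJ)/def2-SVP in the gas phase wherever nothing else is named, with each barrier counted from the separated molecules. The blind forecast that the ethoxy member would have the lower barrier holds: the barrier in electronic energy above the separated molecules at ωB97M-V/def2-TZVP//B3LYP-D3(BJ)/def2-SVP in the gas phase for the ethoxy member, 9.9 kcal/mol, is lower than that for the methyl member, 22.6 kcal/mol. As for the size of the gap, the blind forecast of 6.0 kcal/mol for the gap by which the ethoxy member would lie below the other, both barriers taken in electronic energy above the separated molecules at ωB97M-V/def2-TZVP//B3LYP-D3(BJ)/def2-SVP in the gas phase, came out 6.7 kcal/mol too small. Going from the ethoxy group to the methyl group on C9, the barrier in electronic energy above the separated molecules at ωB97M-V/def2-TZVP//B3LYP-D3(BJ)/def2-SVP in the gas phase of the methyl member lies 12.7 kcal/mol above that of the ethoxy member.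

Now each transition state, one bond at a time. Charges are IAO charges and bond orders are Wiberg bond orders in the IAO basis, at B3LYP-D3(BJ)/def2-SVP. For the overall position on the path, the transition state is early in both members. Of the two new bonds, O4-C9 is the one that touches the varied carbon. In the optimised structures, the share of its change in bond order that O4-C9 has made at the transition state of the methyl member, 11%, is larger than that at the transition state of the ethoxy member, 1%. Its two end atoms are worth a look as well: the charge on O4 at the transition state of the ethoxy member, -0.54 e, is more negative than that at the transition state of the methyl member, -0.51 e, and the charge on C9 at the transition state of the ethoxy member, 0.27 e, is more positive than that at the transition state of the methyl member, 0.17 e. The other new bond, C6-C2, ends on the carbon beside the varied one. Computed for this bond, the share of its change in bond order that C6-C2 has made at the transition state of the ethoxy member, 29%, is smaller than that at the transition state of the methyl member, 41%. At its ends, the charge on C2 at the transition state of the ethoxy member, -0.32 e, is more negative than that at the transition state of the methyl member, -0.25 e, while the charge on C6 at the transition state of the ethoxy member, 0.42 e, and that at the transition state of the methyl member, 0.40 e, are about the same. Within each member, one new bond can be set against the other: C6-C2 is further along than O4-C9 at the transition state of the ethoxy member, and at the transition state of the methyl member, O4-C9 is less advanced than C6-C2.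

For the end of the step, the calculation has it that the reaction energy in electronic energy between the separate, relaxed molecules of the two sides at ωB97M-V/def2-TZVP//B3LYP-D3(BJ)/def2-SVP in the gas phase for the ethoxy member, -54.4 kcal/mol, is lower than that for the methyl member, -44.2 kcal/mol. A second look at the two barriers, on the method behind the structures: the barrier in electronic energy above the separated molecules at B3LYP-D3(BJ)/def2-SVP in the gas phase for the ethoxy member, 3.2 kcal/mol, is lower than that for the methyl member, 14.8 kcal/mol.

Does the share of its bond-order change that C6-C2 has made go along with the barrier here?

In this pair the lower barrier in electronic energy above the separated molecules at ωB97M-V/def2-TZVP//B3LYP-D3(BJ)/def2-SVP in the gas phase goes with the smaller share of its change in bond order that C6-C2 has made at the transition state.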